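`COC(=O)[N-:4][N+:9](C)=[CH2:2].CO[CH:6]=[CH2:3]`

A methoxycarbonyl group on N4, a methyl group on N9 and a methoxy group on C6 are the substituents at the reacting atoms of `COC(=O)[N-:4][N+:9](C)=[CH2:2].CO[CH:6]=[CH2:3]>>COC(=O)[N:4]1[N:9](C)[CH2:2][C@H:6](OC)[CH2:3]1`. As drawn, from left to right, this step is a 1,3-dipolar cycloaddition of an azomethine imine to an alkene. The dipole `COC(=O)[N-:4][N+:9](C)=[CH2:2]` is an open chain of three atoms, C2, N9 and N4. C2 is a methylene end, doubly bonded to N9, which bears the methyl group and the formal positive charge. N4 bears the formal negative charge and the methoxycarbonyl group. The alkene `CO[CH:6]=[CH2:3]` has one hydrogen and the methoxy oxygen on C6, and its other carbon, C3, is a methylene end. The product `COC(=O)[N:4]1[N:9](C)[CH2:2][C@H:6](OC)[CH2:3]1` is a neutral pyrazolidine, a saturated five-membered ring that contains N4, N9, C2, C6 and C3, with the two nitrogens adjacent. Two bonds form: C2-C6 is a new bond between the methylene end of the dipole and the methoxy-bearing carbon of the alkene, and N4-C3 is a new bond between the negatively charged nitrogen and the methylene end of the alkene. C2-N9 drops to a single bond. C6-C3 drops to a single bond. In the product, C6 is a stereocentre, drawn as one configuration, bearing the methoxy group, a hydrogen, C2 and C3. By reaction energy is meant the difference between the separate, relaxed molecules of the two sides; the comparison is of electronic energies in the gas phase; the two levels differ in how the energy is computed, not in the structures: the geometries are those of B3LYP-D3(BJ)/def2-SVP. For this step the calculation gives a reaction energy of -46.3 kcal/mol at B3LYP-D3(BJ)/def2-SVP and of -37.9 kcal/mol at B3LYP-D3(BJ)/def2-TZVP: a shift of +8.4 kcal/mol. In this class, with 238 steps counted, the shift has its median at +8.8 kcal/mol; +8.0 kcal/mol to +10.1 kcal/mol holds eight of ten; among those counted, this step lies inside that span. For a further step in this class, the estimate of the reaction energy at B3LYP-D3(BJ)/def2-TZVP is the value at B3LYP-D3(BJ)/def2-SVP plus 8.8 kcal/mol, give or take 1.3 kcal/mol, as far as that span reaches from the median; that margin is on the change of level alone. On this step: -46.3 kcal/mol plus 8.8 kcal/mol gives -37.5 kcal/mol; at B3LYP-D3(BJ)/def2-TZVP the calculation gives -37.9 kcal/mol, a gap of 0.4 kcal/mol, inside the margin.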